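Start with the drawing. In `Br[c:7]1[cH:8][cH:5][cH:4]o1` the bromine is bonded to C7, right next to the ring oxygen, while C4, on the other side of that oxygen, carries a hydrogen. C5 and C8 complete the furan ring. In `[CH2:1]=[CH:3]C(=O)C(F)(F)F` the double bond runs from C3, which carries the ketone with its trifluoromethyl group, to C1, a methylene end. Two new carbon-carbon bonds must form between these molecules, one at C7 and one at C4, and the fork lies in which alkene carbon goes to which.

In the two ortho paths C7-C3 forms and C4-C1 forms, as in `Br[c:7]1o[cH:4][cH:5][cH:8]1.O=C(C(F)(F)F)[CH:3]=[CH2:1]>>O=C(C(F)(F)F)[C@H:3]1[C@:7]2(Br)O[C@@H:4]([CH:5]=[CH:8]2)[CH2:1]1`. In the two meta paths C7-C1 forms and C4-C3 forms, as in `Br[c:7]1o[cH:4][cH:5][cH:8]1.O=C(C(F)(F)F)[CH:3]=[CH2:1]>>O=C(C(F)(F)F)[C@@H:3]1[C@H:4]2O[C@:7](Br)([CH:8]=[CH:5]2)[CH2:1]1`. Each pairing comes in an endo and an exo version, with the same bonds and a different name. On all four paths C8-C5 rises to a double bond, and C7-C8, C5-C4 and C3-C1 each drop to a single bond. The reacting atoms form a ring of six atoms at the transition state, and in all four transition states the ketone's carbonyl group is s-cis to the reacting double bond beside it. The ortho pairing leads to `O=C([C@@H:3]1[CH2:1][C@@H:4]2[CH:5]=[CH:8][C@@:7]1(Br)O2)C(F)(F)F` on the endo path and `O=C([C@@H:3]1[CH2:1][C@H:4]2[CH:5]=[CH:8][C@:7]1(Br)O2)C(F)(F)F` on the exo path. The meta pairing leads to `O=C([C@H:3]1[CH2:1][C@@:7]2(Br)[CH:8]=[CH:5][C@@H:4]1O2)C(F)(F)F` on the endo path and `O=C([C@@H:3]1[CH2:1][C@@:7]2(Br)[CH:8]=[CH:5][C@@H:4]1O2)C(F)(F)F` on the exo path. In the ortho products the carbon with the bromine is bonded directly to the carbon with the ketone, and in the meta products the methylene C1 stands between them.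

What would one pick from the drawing alone? The forecaster reasoned that C1 would be the electron-poor end of the double bond. The forecaster reasoned that the bromine and the ring oxygen would feed electrons mainly to C4. The forecaster reasoned that the best orbital match would pair C4 with C1 and C7 with C3, the ortho pairing. The forecaster expected that the meta pairing would carry an electronic penalty. The forecaster thought that an endo ketone would gain overlap with the furan and a good alignment of dipoles. The forecaster judged that the choice of pairing would matter more than the choice of endo or exo. The forecaster expected that the barriers would rise from endo ortho through exo ortho and endo meta to exo meta.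

Barriers are counted from the separated molecules; unless something else is named they are given in electronic energy, in the gas phase, at ωB97M-V/def2-TZVP//B3LYP-D3(BJ)/def2-SVP. On the order of the four paths, the blind forecast that the barriers would rise in the order the endo ortho path, the exo ortho path, the endo meta path and the exo meta path does not hold: in rising order of the barrier in electronic energy above the separated molecules at ωB97M-V/def2-TZVP//B3LYP-D3(BJ)/def2-SVP in the gas phase: the endo ortho path, 12.1 kcal/mol, and the endo meta path, 12.9 kcal/mol, about the same; the exo meta path, 15.3 kcal/mol, and the exo ortho path, 15.7 kcal/mol, about the same.

Next, the two new bonds on each path. The bond orders are of Wiberg's kind, in the IAO basis, at B3LYP-D3(BJ)/def2-SVP. Take the endo ortho path, where the bromine carbon meets the ketone carbon. C7-C3 stands at 14% of its change in bond order at the transition state of the endo ortho path, and C4-C1 stands at 58% of its change in bond order. On the endo meta path the partners change: C7 bonds to the methylene end, and C4 to the carbon with the ketone. C7-C1 stands at 57% of its change in bond order at the transition state of the endo meta path, and C4-C3 stands at 21% of its change in bond order. The exo meta path has that same pairing. C7-C1 stands at 56% of its change in bond order at the transition state of the exo meta path, and C4-C3 stands at 26% of its change in bond order. The exo ortho path goes back to the ortho pairing. C7-C3 stands at 21% of its change in bond order at the transition state of the exo ortho path, and C4-C1 stands at 59% of its change in bond order.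

Back to the barriers of the two endo paths. The barrier in electronic energy above the separated molecules at ωB97M-V/def2-TZVP//B3LYP-D3(BJ)/def2-SVP in the gas phase of the endo meta path and that of the endo ortho path lie 0.8 kcal/mol apart, which counts as about the same. The endo ortho path and the endo meta path lie too close to name a winner. Against the exo ortho path, the barrier in electronic energy above the separated molecules at ωB97M-V/def2-TZVP//B3LYP-D3(BJ)/def2-SVP in the gas phase of the endo ortho path lies 3.6 kcal/mol below that of the exo ortho path. Against the exo meta path, the barrier in electronic energy above the separated molecules at ωB97M-V/def2-TZVP//B3LYP-D3(BJ)/def2-SVP in the gas phase of the endo ortho path lies 3.2 kcal/mol below that of the exo meta path. The whole series spans a range of 3.6 kcal/mol between the lowest and the highest value of the barrier in electronic energy above the separated molecules at ωB97M-V/def2-TZVP//B3LYP-D3(BJ)/def2-SVP in the gas phase in the series.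

What sets the four transition states apart? For how evenly the two new bonds form, in rising order of the synchronicity at the transition state: the endo ortho path, 0.38; the exo ortho path, 0.53, and the endo meta path, 0.54, about the same; the exo meta path, 0.64. Taking both bonds of the endo paths at once, on average the two forming bonds stand at 36% of their change in bond order at the transition state of the endo ortho path, and on average the two forming bonds stand at 39% of their change in bond order at the transition state of the endo meta path. For the exo paths, on average the two forming bonds stand at 41% of their change in bond order at the transition state of the exo meta path, and on average the two forming bonds stand at 40% of their change in bond order at the transition state of the exo ortho path. Along the path, the transition state of the endo ortho path is early, and the transition state of the endo meta path is early. For the other two, the transition state of the exo meta path is central, and the transition state of the exo ortho path is central.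

Going on to the products, in rising order of the reaction energy in electronic energy between the separate, relaxed molecules of the two sides at ωB97M-V/def2-TZVP//B3LYP-D3(BJ)/def2-SVP in the gas phase: the endo meta path, -17.4 kcal/mol, and the exo meta path, -16.7 kcal/mol, about the same; the endo ortho path, -15.5 kcal/mol, and the exo ortho path, -15.0 kcal/mol, about the same.

For comparison, the endo ortho path has a barrier of 5.8 kcal/mol in electronic energy above the separated molecules at B3LYP-D3(BJ)/def2-SVP in the gas phase on the endo ortho path. The endo meta path has a barrier of 7.7 kcal/mol in electronic energy above the separated molecules at B3LYP-D3(BJ)/def2-SVP in the gas phase on the endo meta path. The exo meta path shows a barrier of 10.3 kcal/mol in electronic energy above the separated molecules at B3LYP-D3(BJ)/def2-SVP in the gas phase on the exo meta path. The exo ortho path comes to a barrier of 10.5 kcal/mol in electronic energy above the separated molecules at B3LYP-D3(BJ)/def2-SVP in the gas phase on the exo ortho path.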